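A: The forecaster could see the structures and the bonds that change, and it saw no number of the calculation. The reaction as drawn is `c1c(c(NCCCC2CCN(Cc3ccccc3)CC2)n[c:6]([Cl:8])c1C#N)C#N.C[S-:1]>>N#Cc1[c:6]([S:1]C)nc(c(C#N)c1)NCCCC1CCN(Cc2ccccc2)CC1.[Cl-:8]`. C6-S1 forms and C6-Cl8 breaks.

B: What stands around C6?

A: C6 bears the chlorine and is bonded to the ring nitrogen and to a carbon with a cyano group. A second cyano group stands opposite C6 in the ring. The other carbon next to the ring nitrogen bears an amino chain, which ends in a piperidine ring with a benzyl group on its nitrogen.

B: What kind of step is this?

A: As drawn, the step is an attack of an anion at an aromatic carbon that carries a halogen.

B: What would somebody reason from the structures alone?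

A: The forecaster reasoned that charge pushed into the ring could spread onto the ring nitrogen and both cyano groups. The forecaster judged the ring to be strongly activated. It reasoned that the amino group would offset this only slightly. In the gas phase the bare thiolate should add easily.

B: What would hold the barrier up, then?

A: The forecaster argued that the two partners should bind each other strongly before attack, and that this binding would be partly given up at C6. The forecaster judged both considerations and named one figure for the barrier.

B: And the transition state?

A: The forecaster pictured the sulfur clearly short of a finished bond to C6. It expected the carbon-chlorine bond to be stretched only moderately beyond normal, since chloride loss should come easily after the addition.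

B: Where do the numbers come from?

A: The origin of both geometries and energies is a neural network potential, OrbMol v2. Barriers count from the complex of the two partners, in gas-phase free energy (low modes treated after Grimme, at 298 K and 1 atm).

B: How high is the step?

A: The calculation gives it a barrier of 3.4 kcal/mol. The blind guess of 9.0 kcal/mol for the barrier was 5.6 kcal/mol too high. For the whole step it has a -28.6 kcal/mol reaction energy, from one end of the path to the other, the products staying together as one complex. Just one starting arrangement and conformer of the partners was followed.

B: Now the bonds. What of the bond to sulfur?

A: The charges and the Wiberg bond orders are from GFN2-xTB. In the product the optimised structure has C6-S1 of length 1.78 Å in the path's last minimum. The saddle point shows C6-S1 measuring 2.66 Å at the transition state, with C6-S1 with a bond order of 0.28. The forecast of 2.20 Å for C6-S1 ended up 0.46 Å too short.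

B: And the bond to chlorine?

A: The reactant has C6-Cl8 of length 1.74 Å in the path's first minimum. The saddle point shows C6-Cl8 at 1.74 Å in the transition structure, with C6-Cl8 with a bond order of 0.96. The forecast of 1.85 Å for C6-Cl8 lay 0.11 Å too long. The potential was trained to match ωB97M-V with def2-TZVPD. One shift fitted to DFT on steps of this kind lowered the energy of the saddle point by three tenths of a kcal/mol.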